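`COc1cc(Nc2nc3cc[cH:4][c:7](-[c:8]4[cH:5]c(F)cc[c:6]4[O:3]C)[c:1]3[o:10]2)cc(OC)c1OC`

The part that moves is the bond C8-C7, which joins a phenyl ring bearing fluorine and a methoxy group to the six-membered ring of a fused benzoxazole. Here is the whole molecule: `COc1cc(Nc2nc3cc[cH:4][c:7](-[c:8]4[cH:5]c(F)cc[c:6]4[O:3]C)[c:1]3[o:10]2)cc(OC)c1OC` At the far end, the five-membered ring carries an amine link to a second phenyl ring with its own methoxy groups. What sort of step are you looking at? The step is a rotation about the bond between two aromatic rings, by way of the flat form. Who supplies the figures you will meet? Geometries and energies come from OrbMol v2, a neural network potential. Which atoms do you need to read first? Of the four atoms beside the axis, C5 bears a hydrogen, C6 bears a methoxy group, C4 bears a hydrogen and C1 belongs to a fused ring. How do they meet on the way through? In the flat form C6 lines up with C4, and C5 with C1. And the other way past? The passage with C6 facing C1 was not computed.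

The forecaster saw few real contacts at the axis, with C4 carrying only H4 and with C1 carrying the ring oxygen O10, which the five-membered ring tied back and splayed away from the bond. It set the fluorine aside as remote and purely electronic in its influence. It judged this flat form the kinder arrangement, because each close contact paired an oxygen with a hydrogen and the oxygens stayed on opposite sides. The real clash, it reasoned, was O3 against H4, much as in a biaryl with a single ortho methoxy group, while the methyl pointed away and added little. It took the contact between H5 and O10 as mildly attractive, and it credited the rings with some gain in conjugation at flatness. It therefore looked for a low barrier, a little under that of an ordinary ortho-substituted biaryl. It also pictured a moderately twisted minimum, with the ortho contacts preventing flatness and conjugation resisting a perpendicular geometry.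

Now turn to the calculation. How far does the axis turn? At the outset the twist about C8-C7 is about 50°, at the top 0°, at the finish about 50°. At the top the torsion C6-C8-C7-C1 comes to 180°. And the forecaster's reading? On the twist at the start the forecaster said 45°, which is about 5° too narrow. What happens to the axis itself? C8-C7 moves from 1.48 Å through 1.50 Å at the top to 1.48 Å. At the outset the angle C6-C8-C7 is 122°, at the top 125°, at the finish 122°. Which contacts do you find? On the edge where C6 faces C4, the closest contact at the top is O3···H4 at 2.02 Å. At the top, where C5 meets C1, H5···O10 is down to 2.03 Å. What stands behind these figures? The potential learned to reproduce ωB97M-V/def2-TZVPD energies and forces. Which energy are you reading? Gas-phase electronic energy is meant, and barriers count from the first minimum. The turn costs a barrier of 4.7 kcal/mol. Only one starting conformer was followed. How do the ends compare? End minus start comes to 0.1 kcal/mol, and the two count as level. And the forecaster's figure? The forecast of 1.9 kcal/mol for the barrier was 2.8 kcal/mol too low.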